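`COC(OC)[SiH2:6][CH2:2]/[CH:7]=[CH:8]/C`

The bond to make is Si6-C8 and the bond to break is Si6-C2, in this reaction: `COC(OC)[SiH2:6][CH2:2]/[CH:7]=[CH:8]/C>>COC(OC)[SiH2:6][C@@H:8](C)[CH:7]=[CH2:2]`. As drawn, from left to right, this step is a 1,3-silyl shift of an allylsilane.

The reactant, `C/[CH:8]=[CH:7]/[CH2:2][SiH2:6]C(OC)OC`, is an open-chain silane with no ring anywhere in it. Si6 carries two hydrogens and two carbon groups. One of these groups is a single carbon bearing one hydrogen and two methoxy groups, and it stays on silicon from left to right. The other is C2, a methylene joined to C7. C7 and C8 share the double bond, drawn trans, and each of them bears one hydrogen. C8 also carries a methyl group. Counting from silicon along the chain, the atoms run C2, C7, C8 and then the methyl carbon, so silicon has to leave one end of a three-carbon unit and attach to the other end.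

Si6-C2 breaks and Si6-C8 forms in the same step. C2-C7 rises to a double bond, and C7-C8 drops to a single bond. No hydrogen changes its atom in the drawing, and reactant and product are isomers.

In the product, `[CH2:2]=[CH:7][C@H:8](C)[SiH2:6]C(OC)OC`, C2 is a terminal methylene on the new double bond to C7. C8 now bears silicon, the methyl group, one hydrogen and C7: four different groups, drawn as a stereocentre of one defined configuration.

Gas phase, electronic energies, barriers from the reactant at its lowest located minimum; the geometries come from B3LYP-D3(BJ)/def2-SVP. 49.3 kcal/mol at M06-2X/def2-TZVP, 50.4 kcal/mol at ωB97M-V/def2-TZVP: this step's barrier moves by +1.1 kcal/mol between the two. Its class, 138 steps computed alike, has a median of +1.5 kcal/mol for that change, with eight of ten from +1.1 kcal/mol to +2.0 kcal/mol: this step lies at the lower edge of that span. What to allow for on a next step of this class computed alike: 0.5 kcal/mol around the barrier at M06-2X/def2-TZVP with the class's median added, as in eight of ten or more of these steps. On this step itself 49.3 kcal/mol with the median added gives 50.8 kcal/mol, 0.4 kcal/mol from the 50.4 kcal/mol at ωB97M-V/def2-TZVP: within that allowance; with nothing added the two barriers lie 1.1 kcal/mol apart; this step is itself among the 138 steps counted.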